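Start with what sits on the reacting atoms. The azide `N#CC[N:1]=[N+:4]=[N-:2]` carries a cyanomethyl group on N1, N2 at the open end carries nothing, and N4 stands between them. The alkyne `COC(=O)C[C:9]#[CH:7]` has a bare hydrogen on C7, while C9 carries a methylene group that leads on to the methyl ester. Both ends of the azide must bond to the two alkyne carbons, and there are two ways to line them up.

In `N#CC[N:1]=[N+:4]=[N-:2].COC(=O)C[C:9]#[CH:7]>>COC(=O)C[c:9]1[n:1](CC#N)[n:4][n:2][cH:7]1`, N1-C9 forms and N2-C7 forms. The product `COC(=O)Cc1cnnn1CC#N` has the cyanomethyl group and the ester side chain on neighbouring ring atoms. This is the substituted carbon at substituted nitrogen path. In `N#CC[N:1]=[N+:4]=[N-:2].COC(=O)C[C:9]#[CH:7]>>COC(=O)C[c:9]1[n:2][n:4][n:1](CC#N)[cH:7]1`, N1-C7 forms and N2-C9 forms. The product `COC(=O)C[c:9]1[cH:7][n:1](CC#N)[n:4][n:2]1` has the ring carbon C7 between the two atoms that carry the side chains. This is the substituted carbon at terminal nitrogen path.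

From the structures alone, the forecaster reasoned that joining C9 to N1 would push the two side chains together at a new bond between two substituted atoms. It reasoned that the rival path would keep them apart and leave neither new bond hindered. The forecaster reasoned as well that the cyano group would pull electron density from the azide and, mistakenly, that this would leave N2 the more nucleophilic end, which in an azide is the substituted nitrogen, N1. It thought that the ester would draw electron density from C9 through the methylene and leave C7 the more electron-rich end. On those premises, the better orbital match should then pair N2 with C9 and N1 with C7. The forecaster judged that both effects would be small and that the two transition states should lie close together. The forecaster expected that the substituted carbon at terminal nitrogen path would have the lower barrier, by a small gap.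

Here the level is ωB97M-V/def2-TZVP//B3LYP-D3(BJ)/def2-SVP in the gas phase, energies are told in electronic energy and a barrier is measured from the separated molecules, save where something else is named. The blind forecast that the substituted carbon at terminal nitrogen path would have the lower barrier does not hold: the barrier in electronic energy above the separated molecules at ωB97M-V/def2-TZVP//B3LYP-D3(BJ)/def2-SVP in the gas phase on the substituted carbon at substituted nitrogen path, 15.7 kcal/mol, is lower than that on the substituted carbon at terminal nitrogen path, 19.1 kcal/mol. On the size of the gap, the blind forecast of 1.5 kcal/mol for the gap by which the substituted carbon at terminal nitrogen path would lie below the other, both barriers taken in electronic energy above the separated molecules at ωB97M-V/def2-TZVP//B3LYP-D3(BJ)/def2-SVP in the gas phase, came out 4.9 kcal/mol too large.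

Next come the two transition states, one at a time, bond by bond. The bond orders are of Wiberg's kind, in the IAO basis, at B3LYP-D3(BJ)/def2-SVP. On the path that joins N1 to C9, N2-C7 at the transition state of the substituted carbon at substituted nitrogen path, 2.12 Å, is shorter than N1-C9, 2.25 Å. In bond orders, N1-C9 has covered 20% of the way to its product bond order at the transition state of the substituted carbon at substituted nitrogen path, and N2-C7 has covered 24% of the way to its product bond order.

Now the path that joins N1 to C7, where N1-C7 at the transition state of the substituted carbon at terminal nitrogen path, 2.21 Å, and N2-C9, 2.20 Å, are about the same. N1-C7 has covered 21% of the way to its product bond order at the transition state of the substituted carbon at terminal nitrogen path, and N2-C9 has covered 21% of the way to its product bond order. N1-C7 and N2-C9 are about equally far along at the transition state of the substituted carbon at terminal nitrogen path. Seen across the pair, the transition state is early in both paths.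

The substituted carbon at substituted nitrogen path is favoured over the substituted carbon at terminal nitrogen path, of the paths computed. In numbers, the barrier in electronic energy above the separated molecules at ωB97M-V/def2-TZVP//B3LYP-D3(BJ)/def2-SVP in the gas phase of the substituted carbon at substituted nitrogen path lies 3.4 kcal/mol below that of the substituted carbon at terminal nitrogen path. Turning to the products, the reaction energy in electronic energy between the separate, relaxed molecules of the two sides at ωB97M-V/def2-TZVP//B3LYP-D3(BJ)/def2-SVP in the gas phase on the substituted carbon at terminal nitrogen path, -76.7 kcal/mol, is higher than that on the substituted carbon at substituted nitrogen path, -78.2 kcal/mol. For comparison, the barrier in electronic energy above the separated molecules at B3LYP-D3(BJ)/def2-SVP in the gas phase on the substituted carbon at substituted nitrogen path, 8.7 kcal/mol, is lower than that on the substituted carbon at terminal nitrogen path, 13.4 kcal/mol.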